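Which bonds have to be made and broken when `C[C@]1(C2CC2)C[C@H:3]2[CH:6]=[N:2][C@:9]1(C)[N:8]=[N:5]2>>C[C@]1(C2CC2)C[CH:3]=[CH:6][N:2]=[C:9]1C.[N:5]#[N:8]` runs from left to right?

As drawn, from left to right, this step is a retro-Diels-Alder loss of dinitrogen from the bicyclic adduct of an azine and an alkene.

Two bonds break: C9-N8 and N5-C3. No pair of atoms that stand apart in the reactant becomes bonded here, and the other four changes are changes of order between atoms that are already joined. C9-N2 rises to a double bond. C3-C6 rises to a double bond. C6-N2 drops to a single bond. N8-N5 rises to a triple bond.

Now look at where these atoms stand in the reactant, `C[C@:9]12[N:2]=[CH:6][C@H:3](C[C@]1(C)C1CC1)[N:5]=[N:8]2`. It is a bicycle with C3 and C9 as its bridgeheads, and three bridges of two atoms each join them. One bridge is the pair N5 and N8, linked by a double bond, with N5 on C3 and N8 on C9. A second bridge is the pair C6 and N2, also linked by a double bond, with C6 on C3 and N2 on C9. The third bridge is all carbon: a methylene group on C3, then a quaternary carbon bonded to C9. C3, C6, N2, C9, N8 and N5 make up one six-membered ring of the bicycle.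

C3 and C6 each bear one hydrogen, and N2 bears none. C9 bears a methyl group and no hydrogen. The quaternary carbon carries a methyl group and a cyclopropyl group, and none of its bonds stands among the changes. C3, C9 and the quaternary carbon are the three stereocentres as drawn.

N5 and N8 leave as `N#N`. The other product, `C[C:9]1=[N:2][CH:6]=[CH:3]C[C@]1(C)C1CC1`, is a single six-membered ring, new as an imine at C9 and an alkene between two hydrogen-bearing carbons.

In this class one molecule passes through the saddle point; level, geometries and harmonic frequencies: B3LYP-D3(BJ)/def2-SVP; an ideal gas, 298.15 K, 1 atm; barriers count from the reactant at its lowest located minimum.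

From electronic to Gibbs free energy a barrier adds three changes: zero-point energy, thermal enthalpy, and entropy times minus the temperature.

6.9 kcal/mol in electronic energy, 4.8 kcal/mol in free energy: a correction of -2.1 kcal/mol.

The entropy term alone comes to -0.5 kcal/mol: a single molecule keeps its translation and nearly all its rotation on the way to the saddle point.

Over 214 counted reactions of the class: a median of -2.2 kcal/mol, -2.4 kcal/mol to -1.9 kcal/mol for four in five; here it lies inside that range.

Taking 2.2 kcal/mol off the electronic barrier of each of these reactions gave the one in free energy to within 0.3 kcal/mol in at least four cases in five: the margin to keep.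

Here: 4.7 kcal/mol with the median correction, 4.8 kcal/mol by the calculation: 0.1 kcal/mol apart, inside the margin.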